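`COC(=O)[N:4]=[N+:2]=[N-:7].COC(=O)[CH:6]=[CH2:5]`

Notes for later on this step. Read the azide from the carbonyl side: N4 carries the methoxycarbonyl group, N2 is the middle nitrogen with the formal plus charge, and N7 is the terminal nitrogen with the formal minus charge. N7 has nothing else on it. On the alkene, C6 carries a methyl ester group and one hydrogen, and C5 next to it is the bare methylene end. So one carbonyl group sits right on a reacting nitrogen and the other sits right on a reacting carbon. Here is the reaction as drawn, with the labels I will use: `COC(=O)[N:4]=[N+:2]=[N-:7].COC(=O)[CH:6]=[CH2:5]>>COC(=O)[N:4]1[N:2]=[N:7][C@@H:6](C(=O)OC)[CH2:5]1`.

As drawn, from left to right, this step is a 1,3-dipolar cycloaddition of an azide to an alkene.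

Go through the product side atom by atom. N4 is now joined to C5 and N7 is joined to C6, so two bonds form, N4-C5 and N7-C6, and a five-membered ring closes through N4, N2, N7, C6 and C5. N4-N2 drops to a single bond, and C5-C6 drops to a single bond. The ring as drawn holds a double bond between N2 and N7, and the formal charges are gone. The methoxycarbonyl group stays on N4 and the ester group stays on C6.

Numbers need a convention from here on. Energies are given in electronic energy at B3LYP-D3(BJ)/def2-SVP in the gas phase and a barrier is counted from the complex of the two partners, unless something else is named. Bond orders come in too: by bond order is meant the Wiberg bond order in the IAO basis, by charge the IAO charge.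

The atoms to watch are N4 with C5 and N7 with C6. At 26% of the stretch of the path in which the bonds change, the electronic energy at B3LYP-D3(BJ)/def2-SVP in the gas phase is 17.2 kcal/mol above the complex of the two partners, with N4-C5 at 2.27 Å (bond order 0.16), N7-C6 at 2.51 Å (0.12).

How high is the top of this climb? The climb comes out as a barrier of 20.5 kcal/mol at B3LYP-D3(BJ)/def2-SVP in the gas phase, in electronic energy, above the complex of the two partners. Beside it stands a barrier of 24.1 kcal/mol at ωB97M-V/def2-TZVP//B3LYP-D3(BJ)/def2-SVP in the gas phase, in electronic energy, above the complex of the two partners.

Where on the stretch does the transition state sit? The transition state is reached at 47% of the stretch of the path in which the bonds change.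

And how far have the two forming bonds come there in terms of bond order? The two forming bonds have made 35% of their change in bond order at the transition state, on average: by that measure (under 40% early, over 60% late) it is early; where it lies on the way, in per cent of the stretch, is another measure.

Along the path the bonds change in one stage.

Now back to the same two atom pairs, N4 with C5 and N7 with C6. At 97% of the stretch of the path in which the bonds change, the electronic energy at B3LYP-D3(BJ)/def2-SVP in the gas phase is 9.1 kcal/mol below the complex of the two partners, with N4-C5 at 1.54 Å (bond order 0.91), N7-C6 at 1.65 Å (0.88).

The path goes on beyond the point at 97% of that stretch: the energy there is still 7.0 kcal/mol above the minimum at the product end of the path. For the whole step, the calculation finds a -16.1 kcal/mol reaction energy at B3LYP-D3(BJ)/def2-SVP in the gas phase, in electronic energy, between the minima at the two ends of the path.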